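The bonds to make and break in `C/[C:1]([CH3:6])=[CH:7]/[CH:8]=[N:3]/c1cccnc1>>C[C:1](=[CH2:6])/[CH:7]=[CH:8]\[NH:3]c1cccnc1` are these: H6-N3 forms and H6-C6 breaks, as hydrogen H6 moves from carbon C6 to nitrogen N3 within one molecule. The starting material is an imine with a carbon-carbon double bond next to it. Along its chain, C1 is double-bonded to C7, C7 is single-bonded to C8, and C8 is double-bonded to N3. The two ends of the move, C6 and N3, are joined through C1, C7 and C8. C1 carries two methyl groups, and C6 is the carbon of one of them. C7 and C8 each carry one hydrogen. N3 carries a pyridine ring, joined through a ring carbon that has one further ring carbon between it and the ring nitrogen. In the product, C6-C1 rises to a double bond and C1-C7 drops to a single bond. C7-C8 rises to a double bond and C8-N3 drops to a single bond. C6 is now a methylene end, and N3 is an amine nitrogen bearing the former H6, C8 and the pyridine ring.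

We have computed 38 reactions of this reaction's class ourselves and counted them into a card (a summary in numbers, counted over reactions of one class); as drawn, each of them is a [1,5] sigmatropic shift of hydrogen from a methyl group, cis to the imine carbon and facing the lone pair of nitrogen, to the nitrogen of a 1-azadiene, giving a dienamine; all of them start from an aldimine of 3-methylbut-2-enal with a carbon group on nitrogen or an N-methyl aldimine of a 2-substituted 3-methylbut-2-enal. All energies here are electronic, at ωB97M-V/def2-TZVP//B3LYP-D3(BJ)/def2-SVP in the gas phase, and a barrier is measured from the minimum at the reactant end of the path. The card's barriers have a median of 28.9 kcal/mol; eight of ten lie between 28.1 kcal/mol and 29.5 kcal/mol. The card checks itself: one member is left out and estimated by the median of the rest, and so each in turn; the mean miss is 0.5 kcal/mol, and for 100% of the members the estimate comes within two kcal/mol. This reaction's own estimate, made without it, is 28.9 kcal/mol. Calculated, this reaction's barrier is 29.4 kcal/mol. Among the card's barriers this one lies at the upper edge of the span that holds eight of ten, within 0.1 kcal/mol of that end. The estimate missed by 0.5 kcal/mol, too low; that is about as large as the card's mean error of 0.5 kcal/mol. At the saddle point, the card has H6-N3 between 1.31 Å and 1.33 Å in eight of ten reactions and estimates 1.32 Å; calculated: 1.32 Å; the card has H6-C6 between 1.39 Å and 1.41 Å in eight of ten reactions and estimates 1.40 Å; calculated: 1.40 Å.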